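A: The forecaster had the structures, the bonds that change, the level and the medium, and no number of the calculation. The step as drawn: `[C@@H]1(O[C@H](C[C@@H]1[N:5](CCC[CH2:3][Br:6])CC(OCC)=O)n1cc(c(=O)[nH]c1=O)C)CO>>O=C(OCC)C[N+:5]1([CH2:3]CCC1)[C@@H]1[C@H](O[C@H](C1)n1cc(C)c(=O)[nH]c1=O)CO.[Br-:6]`

B: What is it?

A: Read left to right, the step is a cyclisation in which an amine expels bromide from its own chain.

B: What can be read from the drawing?

A: N5 is a tertiary amine nitrogen at the head of a four-carbon chain. C3 is the terminal carbon of that chain and bears Br6. N5-C3 forms and C3-Br6 breaks. The product holds a five-membered ring with a positively charged nitrogen, and bromide stands beside it as an anion.

B: What was the reasoning on the barrier?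

A: The forecaster reasoned that charge would separate in this step. It argued that nothing in the gas phase would ease those charges, and that this would be the main reason for a raised barrier. Bromide should be a good leaving group on a primary carbon. The forecaster expected the tether to keep the nucleophile close, which should help as well. The forecaster thought the tertiary centre at N5 and the ester group beside it would weaken the attack.

B: And on the geometry?

A: The forecaster reasoned that charge separation would be costly in the gas phase. It concluded that C3-Br6 should be strongly stretched at the transition state. It thought that N5-C3 should be fairly short there, since substantial bonding would be needed to support the departing bromide.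

B: Then to the calculation. What stands behind its numbers?

A: The neural network potential OrbMol v2 supplied both geometries and energies. The scale is gas-phase electronic energy, from the minimum on the reactant side.

B: How high is the step?

A: The calculation gives a barrier that comes to 28.0 kcal/mol. The blind guess of 24.0 kcal/mol for the barrier turned out 4.0 kcal/mol too low. The path began from one starting conformer.

B: And the balance between the two sides?

A: For that there is a 4.2 kcal/mol reaction energy from the first minimum to the last, with the products together as an ion pair.

B: How far have the two bonds changed at the transition state?

A: The Wiberg bond orders were computed with GFN2-xTB. The computed structure has a bond order of 0.54 for C3-Br6 in the transition state and a bond order of 0.34 for N5-C3.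

B: What about the lengths, beginning with the bond to bromine?

A: The optimised structures have a C3-Br6 distance of 1.95 Å at the path's reactant end and C3-Br6 at 2.51 Å at the transition state. The forecast of 2.60 Å for C3-Br6 came out 0.09 Å too long.

B: And the bond to nitrogen?

A: Here the geometries show N5-C3 measuring 1.51 Å at the end of the path and N5-C3 at 2.02 Å at the transition state. The guess of 2.05 Å for N5-C3 ended up 0.03 Å too long. The potential was built to copy ωB97M-V with def2-TZVPD. The uphill reaction energy belongs to the gas phase. A polar solvent stabilises the ammonium and bromide ions, and there such a ring closure runs downhill.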